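How high is the barrier when the two rings of this molecule turn past each other? Here is the drawing: `COc1c[cH:6][c:2](-[c:9]2[n:1]c(SC)s[c:3]2-[c:7]2ccc(Cl)cc2)[c:4](O[CH3:5])c1OC` The moving part is the bond C2-C9, which joins the benzene ring with its methoxy groups to the thiazole ring. The thiazole also carries a methylthio group and, at C3, a chlorophenyl group. What happens here is a biaryl-type turn through the plane. Next to the axis, C6 bears a hydrogen, C4 bears a methoxy group, N1 is bare and C3 bears an aryl ring. In the flat form C4 lines up with N1, and C6 with C3. Only this passage was computed, not the one that brings C4 past C3.

The forecaster began from the drawing alone and reasoned that the flat form depends on what meets on each side of the turning bond. On the side of C4 it saw the methoxy oxygen come up to N1, which carries no hydrogen, and judged this no hard steric clash, though the lone pairs of oxygen and nitrogen repel each other. Flanked by the ring bond and a neighbouring methoxy group, that methoxy probably stays roughly perpendicular to its ring, it reasoned, leaving its oxygen facing N1 and its methyl out of the way. On the side of C6 it took H6 pushing toward the chlorophenyl group as the main clash, though only hydrogen against an ipso carbon, with the chlorophenyl ring free to present its face to H6 and the wide exterior angles of the thiazole splaying the groups apart. It judged both contacts moderate, with bond-angle bending relieving part of the strain and conjugation in the flat form offsetting a little more. That led it to a barrier above that of an unhindered biaryl yet far from locked. For the start it pictured the rings held well twisted by the ortho methoxy and the neighbouring aryl, with some stacking between the aryl groups helping.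

Energies are electronic, for the gas phase, and a barrier counts from the starting minimum. OrbMol v2 is a neural network potential trained on ωB97M-V/def2-TZVPD energies and forces; only one starting conformer was followed. The calculation gives a barrier of 7.3 kcal/mol, along with a barrier of 5.8 kcal/mol for the way back. The step ends 1.5 kcal/mol above where it began. The forecast of 6.5 kcal/mol for the barrier was 0.8 kcal/mol too low. At the transition state the angle between the two ring planes comes to 1°; it is about 60° in the form it leaves and about 55° in the form it reaches. On the twist at the start the forecaster said 52°, which is about 8° too narrow. The torsion C4-C2-C9-C3 is -179° at the transition state. In the form it leaves C2-C9 is 1.48 Å, at the transition state 1.49 Å, in the form it reaches 1.48 Å. The angle C2-C9-N1 is 119° at all three points.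

Now the contacts, starting with C4 and N1, where H5 sits on the methyl of the methoxy group on C4. The nearest approach on that side is H5···N1 at 2.66 Å. Across the bond, C7 is the ring carbon of the chlorophenyl group that joins C3, and H6 sits on C6. H6···C7 closes to 2.29 Å at the transition state. The motion takes a turn about C3-C7 with it.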